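In `CCOc1ccc[c:8]([N+:4]#[C-:3])c1>>CCOc1ccc[c:8]([C:3]#[N:4])c1` the reacting atoms are the ring carbon C8, the nitrogen atom N4 and the terminal carbon C3, and the one group beyond the benzene ring is an ethoxy group, on a ring carbon meta to C8. As drawn, from left to right, this step is a rearrangement of an isocyanide to a nitrile. The reactant, `[C-:3]#[N+:4][c:8]1cccc(OCC)c1`, is a benzene ring with two substituents. One is the ethoxy group, whose oxygen atom joins the ring to an ethyl chain. The other is the isocyano group, attached to the ring through N4. In this drawing N4 carries a formal positive charge, C3 carries a formal negative charge, and a triple bond links the two atoms. C3 has no other bonded partner, and N4 has only the ring carbon C8 besides C3. C8 itself bears no hydrogen atom. Both ring carbons next to C8 carry hydrogen. One of them stands between C8 and the ring carbon that holds the oxygen atom; the other is the end of a run of three hydrogen-bearing ring carbons. The ethoxy group therefore sits on neither C8 nor a neighbour of C8, and one ring atom separates its ring carbon from C8. The product, `CCOc1ccc[c:8]([C:3]#[N:4])c1`, keeps the same ring and the same ethoxy group in the same place. Its substituent at C8 is now the cyano group, attached to the ring through C3, with N4 as the terminal atom. This drawing carries no formal charges. Between the two structures exactly two bonds change: the bond C8-C3 forms and the bond C8-N4 breaks. Both of these bonds share the atom C8, so the ring carbon exchanges one partner for the other within a single group. A carbon-nitrogen triple bond is drawn on each side of the arrow, and the two atoms of that group remain joined throughout. Reactant and product contain the same atoms, and one molecule goes in and one comes out. At B3LYP-D3(BJ)/def2-SVP in the gas phase: electronic energies, counted from the minimum at the reactant end of the path; a bond's progress is the share made of its change in Wiberg bond order between the path's two ends. 42.1 kcal/mol up to the saddle point, -19.3 kcal/mol from end to end of the path. At the saddle point C8-C3 measures 1.64 Å (bond order 0.69) and C8-N4 measures 1.79 Å (bond order 0.44). At the saddle point the two forming and breaking bonds have come 61% of their way on the mean; its class, 195 steps computed alike, has a median of 61%, with eight of ten from 53% to 62%: this step lies at that median. Beside two other classes computed alike, from the most downhill on, each with its median reaction energy and the median of how far the bonds have come at its saddle points: 166 steps of the kind an intramolecular Diels-Alder reaction: -36.3 kcal/mol, 35%; this step's own class, 195 steps: -19.3 kcal/mol, 61%; 54 steps of the kind an ester pyrolysis (syn elimination of an acid from a carboxylic or carbonic ester): +9.6 kcal/mol, 53%. Within 8 points of the median of this step's class: there lie eight of ten or more of its steps, and so much a next step of the class has to allow for.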